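`[CH2:4]=[O+:3][O-:5].C[C:9](C1CC1)=[CH2:1]`

Notes to self, one position only: the group on C9. Four groups are tried there: cyclopropyl, phenyl, acetyl(methyl)amino and methoxymethyl. In each alkene, C9 also holds a methyl group and is double-bonded to the methylene carbon C1. The other molecule stays the same throughout: `[CH2:4]=[O+:3][O-:5]`, a chain of three heavy atoms with the methylene carbon C4 on the positively charged O3, and the negatively charged O5 at the far end.

The step, drawn for the cyclopropyl member, is `[CH2:4]=[O+:3][O-:5].C[C:9](C1CC1)=[CH2:1]>>C[C@:9]1(C2CC2)[CH2:4][O:3][O:5][CH2:1]1`. The labels mean the same in all four members. C4-C9 forms, O5-C1 forms, C4-O3 drops to a single bond and C9-C1 drops to a single bond. The product `CC1(C2CC2)COOC1` has a five-membered ring: two neighbouring oxygens, two methylene carbons and the carbon that bears the group.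

What differs sits directly on a reacting atom, as C9 is the alkene carbon that takes up C4. In the order cyclopropyl, phenyl, acetyl(methyl)amino, methoxymethyl, the alkenes are `[CH2:1]=[C:9](C)C1CC1`, `[CH2:1]=[C:9](C)c1ccccc1`, `[CH2:1]=[C:9](C)N(C)C(C)=O` and `[CH2:1]=[C:9](C)COC`. Two of them carry a ring: a three-membered ring in the cyclopropyl member, a six-membered ring in the phenyl member. In both, a ring carbon is the atom attached to the alkene. In the acetyl(methyl)amino member, C9 is bonded to a nitrogen, and that nitrogen also carries a methyl group and an acetyl group. In the methoxymethyl member, C9 is bonded to a methylene carbon, and the ether oxygen sits on that methylene carbon.

Questions for later me: how high is the barrier in each member, how far have the new bonds come at the transition state, and which quantity changes from member to member along with the barrier?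

Energies now. Barriers are counted from the separated molecules; unless something else is named they are given in electronic energy, in the gas phase, at ωB97M-V/def2-TZVP//B3LYP-D3(BJ)/def2-SVP. Which groups give the lowest numbers? The lowest barriers in electronic energy above the separated molecules at ωB97M-V/def2-TZVP//B3LYP-D3(BJ)/def2-SVP in the gas phase in the series are about the same: -3.1 kcal/mol for the methoxymethyl member and -2.8 kcal/mol for the phenyl member. For the acetyl(methyl)amino alkene, the calculation has a -1.6 kcal/mol barrier in electronic energy above the separated molecules at ωB97M-V/def2-TZVP//B3LYP-D3(BJ)/def2-SVP in the gas phase for the acetyl(methyl)amino member. The cyclopropyl alkene comes with a -0.6 kcal/mol barrier in electronic energy above the separated molecules at ωB97M-V/def2-TZVP//B3LYP-D3(BJ)/def2-SVP in the gas phase for the cyclopropyl member. Across the four, that makes a range of 2.5 kcal/mol between the lowest and the highest value of the barrier in electronic energy above the separated molecules at ωB97M-V/def2-TZVP//B3LYP-D3(BJ)/def2-SVP in the gas phase in the series. Beside it stands a range of 3.1 kcal/mol between the lowest and the highest value of the barrier in electronic energy above the separated molecules at B3LYP-D3(BJ)/def2-SVP in the gas phase in the series.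

Now the reaction energies. In rising order of the reaction energy in electronic energy between the separate, relaxed molecules of the two sides at ωB97M-V/def2-TZVP//B3LYP-D3(BJ)/def2-SVP in the gas phase: the methoxymethyl member, -70.9 kcal/mol; the cyclopropyl member, -68.6 kcal/mol; the phenyl member, -67.5 kcal/mol, and the acetyl(methyl)amino member, -66.7 kcal/mol, about the same. Does the reaction energy go along with the barrier here? Among the four members, in two of the three pairs that differ in both, the lower barrier in electronic energy above the separated molecules at ωB97M-V/def2-TZVP//B3LYP-D3(BJ)/def2-SVP in the gas phase goes with the lower reaction energy between the separate, relaxed molecules of the two sides, in the other one with the higher: the two do not go one way together; in one further pair the barrier differs though the reaction energy does not. On to the transition state.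

There are four structures to read, one per alkene, with the same two new bonds in each. Bond orders are Wiberg bond orders in the IAO basis and charges are IAO charges, at B3LYP-D3(BJ)/def2-SVP. How far along is each structure on the path? The transition state is early in all four members. And inside each structure, how do the two new bonds compare? At the transition state of the phenyl member, O5-C1 and C4-C9 are about equally far along, and at the transition state of the cyclopropyl member, C4-C9 and O5-C1 are about equally far along. Likewise, O5-C1 and C4-C9 are about equally far along at the transition state of the acetyl(methyl)amino member, and at the transition state of the methoxymethyl member, C4-C9 and O5-C1 are about equally far along.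

Next, the distances, one bond at a time. O5-C1 is the new bond at the methylene end of the alkene, and C1 is bonded to C9, the atom with the group. In rising order of the length of O5-C1 at the transition state: the acetyl(methyl)amino member, 2.26 Å; the phenyl member, 2.35 Å, and the methoxymethyl member, 2.37 Å, about the same; the cyclopropyl member, 2.41 Å. Does the O5-C1 distance go along with the barrier? Among the four members, in two of the four pairs that differ in both, the lower barrier in electronic energy above the separated molecules at ωB97M-V/def2-TZVP//B3LYP-D3(BJ)/def2-SVP in the gas phase goes with the shorter O5-C1 distance at the transition state, in the other two with the longer: the two do not go one way together. Next, the charge on the atom that holds the group.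

In rising order of the charge on C9 at the transition state: the methoxymethyl member, -0.01 e, and the phenyl member, -0.01 e, and the cyclopropyl member, 0.00 e, about the same; the acetyl(methyl)amino member, 0.07 e. The other alkene carbon is C1, and its charge is worth writing down beside that. The optimised structures show C1 with a charge of -0.21 e at the transition state of the phenyl member and C1 with a charge of -0.22 e at the transition state of the methoxymethyl member. The remaining two alkenes give C1 with a charge of -0.24 e at the transition state of the cyclopropyl member and C1 with a charge of -0.24 e at the transition state of the acetyl(methyl)amino member.

One distance is still open: C4-C9, the new bond at the atom with the group itself. The optimised structures show C4-C9 at 2.42 Å at the transition state of the phenyl member and C4-C9 at 2.38 Å at the transition state of the cyclopropyl member. The two other alkenes give C4-C9 at 2.34 Å at the transition state of the acetyl(methyl)amino member and C4-C9 at 2.39 Å at the transition state of the methoxymethyl member. Does the C4-C9 distance go along with the barrier? Among the four members, in every pair that differs in both, the lower barrier in electronic energy above the separated molecules at ωB97M-V/def2-TZVP//B3LYP-D3(BJ)/def2-SVP in the gas phase goes with the longer C4-C9 distance at the transition state; in one further pair the barrier differs though that distance does not.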